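A: Start with the drawing, `O=C1[C@@H](O)[CH2:4][NH:6][CH2:3]1`. It is a five-membered ring with one nitrogen, N6. On either side of N6 sits a methylene carbon, C3 and C4. C3 is also joined to the carbonyl carbon. C4 is also joined to the carbon that bears the hydroxyl group.

B: And what has to happen to these atoms?

A: C3-H3 breaks and C4-H4 breaks. The two hydrogens join, so H4-H3 forms and leaves as `[H][H]`. What stays is `[O-]C1=[CH:3][NH:6][CH+:4][C@@H]1O`, drawn with a negative oxygen and a positive C4. The reacting atoms H3, C3, N6, C4 and H4 make a ring of five at the transition state.

B: No bond joins C3 and C4 directly. What would one expect from that?

A: The forecaster reasoned that the two hydrogens would leave with opposite polarity. It thought H3 should be the acidic one, since C3 stands next to the carbonyl group. It reasoned that H4 would go as a hydride, with the lone pair on nitrogen expected to support the cation.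

B: And the timing?

A: The forecaster expected the bond from C3 to H3 to lengthen first, and it thought the hydride would only then swing in to close the new bond. It therefore pictured a path with two recognisable stages through a single transition state.

B: What of the position of the saddle point and its height?

A: The forecaster argued that a charge-separated product without solvent should lie well uphill, so it expected a late transition state. It also held that a cyclic loss of dihydrogen should cost a great deal, and that the uphill course would add to the barrier.

B: Then let us walk the path. Conventions before anything else.

A: On energies, unless something else is named, an energy here is an electronic energy at B3LYP-D3(BJ)/def2-SVP in the gas phase, and a barrier is counted from the minimum at the reactant end of the path. On the bonds, charges are IAO charges and bond orders are Wiberg bond orders in the IAO basis.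

B: Where do the two hydrogens stand at the start of the stretch?

A: The calculation gives that at 1% of the stretch of the path in which the bonds change the electronic energy at B3LYP-D3(BJ)/def2-SVP in the gas phase is 18.2 kcal/mol above the minimum at the reactant end of the path, with H4-H3 at 1.83 Å (bond order 0.02), C4-H4 at 1.13 Å (0.91), C3-H3 at 1.20 Å (0.81).

B: Next I would look at the top. Where does it lie?

A: According to the calculation, the transition state comes at 47% of the stretch of the path in which the bonds change. On the position: the blind forecast that the transition state would be late does not hold: judged by how far the bond changes have come, the transition state is central.

B: How do the hydride's old bond and the new bond compare there?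

A: The calculation finds that C4-H4 and H4-H3 are about equally far along at the transition state.

B: And the sequence of the bonds that involve H3?

A: On that question, the blind forecast that C3-H3 would change before H4-H3 along the path has the numbers leaning in its favour: the bond orders at the start of the stretch put C3-H3 ahead, though it does not lead by enough on every measure for a firm call.

B: Does the path show separate stages?

A: On its shape, the forecast that the path would run in two stages does not hold: the path runs in one stage.

B: Now the height of the top.

A: The calculation gives a barrier of 60.5 kcal/mol in electronic energy above the minimum at the reactant end of the path at B3LYP-D3(BJ)/def2-SVP in the gas phase. With the second functional on the same geometry it gives a barrier of 67.6 kcal/mol in electronic energy above the minimum at the reactant end of the path at ωB97M-V/def2-TZVP//B3LYP-D3(BJ)/def2-SVP in the gas phase.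

B: And against the estimate?

A: On the height, the blind forecast of 85.0 kcal/mol for the barrier in electronic energy above the minimum at the reactant end of the path at B3LYP-D3(BJ)/def2-SVP in the gas phase came out 24.5 kcal/mol too high.

B: Finally, look at the hydrogen molecule and the two carbons it has left, near the product end.

A: There the calculation gives that at 96% of the stretch of the path in which the bonds change the electronic energy at B3LYP-D3(BJ)/def2-SVP in the gas phase is 49.8 kcal/mol above the minimum at the reactant end of the path, with H4-H3 at 0.79 Å (bond order 0.91), C4-H4 at 2.07 Å (0.07), C3-H3 at 2.33 Å (0.04).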